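Student: In this rearrangement, what do the bonds and the atoms' charges look like at the transition state?

Tutor: Let us start with what is drawn before anything changes. The whole reaction, with labels on the reacting atoms, is `CS[C@@H:3]([CH2:4][CH:1]=[CH2:7])[CH:2]=[CH2:6]>>CS/[CH:3]=[CH:2]/[CH2:6][CH2:7][CH:1]=[CH2:4]`. The reactant is an open chain. At its centre stands C3, a carbon that bears a methylthio group, one hydrogen and two carbon arms. One arm is a vinyl group, C2 joined by a double bond to the terminal methylene C6. The other arm is an allyl group: the methylene C4, then C1, then the terminal methylene C7, with the double bond between C1 and C7. The two chain ends, C6 and C7, are unbonded in the reactant.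

Now read across to the product. C7-C6 forms. C4-C3 breaks. C1-C4 rises to a double bond, and so does C3-C2, which puts the sulfur on an alkene carbon. C7-C1 drops to a single bond, and C2-C6 drops to a single bond as well. Six carbons take part, and in the optimised transition state the reacting atoms form a ring of six atoms with a chair shape.

How far has each of these six bonds come at the three places on the path?

In the order reactant end of the path, transition state, product end, the bonds that change have these Wiberg orders (IAO basis, at B3LYP-D3(BJ)/def2-SVP): C7-C6 0.00, 0.42, 0.99; C4-C3 0.98, 0.46, 0.00; C1-C4 1.03, 1.42, 1.98; C3-C2 1.02, 1.37, 1.88; C7-C1 1.97, 1.48, 1.03; C2-C6 1.97, 1.49, 1.03.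

Two of these rows belong to the bonds that are made and cut outright, the link between the two terminal methylenes and the link between the sulfur-bearing carbon and the allyl methylene. Which of them carries the motion across the saddle point? In the vibrational analysis, the transition state has a single imaginary frequency of 508i cm-1; of the stretching of the two forming and breaking bonds in that mode C7-C6 makes up the largest share, 53%.

Next come the atoms themselves. All six labelled atoms are carbons, and only C3 has a heteroatom as neighbour. What charge sits on each of them along the path?

Reactant end of the path, transition state, product end: in that order, the labelled atoms' IAO charges, at B3LYP-D3(BJ)/def2-SVP, in e: C7 -0.29, -0.26, -0.23; C1 -0.12, -0.15, -0.11; C4 -0.24, -0.26, -0.29; C3 -0.16, -0.22, -0.26; C2 -0.12, -0.16, -0.14; C6 -0.28, -0.26, -0.23.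

Does any atom stand out on the way up? By the computed charges, no labelled atom's charge moves by as much as 0.10 e on the way to the transition state. And how is the change spread over the path? Here about half of the shift in charge on the labelled atoms is done by the transition state.

What remains is the height of the climb. For this step the calculation finds a 39.2 kcal/mol barrier in electronic energy above the reactant at its lowest located minimum at ωB97M-V/def2-TZVP//B3LYP-D3(BJ)/def2-SVP in the gas phase.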